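How do I read this step from its structures, and what do I make of its barrier?

Take the drawing and look at the groups on the reacting atoms: `C[C:7]#[N+:9][C-:5](c1ccc([N+](=O)[O-])cc1)[CH:2]=[CH2:4]>>C[C:7]1=[N:9][C:5](c2ccc([N+](=O)[O-])cc2)=[CH:2][CH2:4]1`. The step drawn here, read from left to right, is a 1,5-electrocyclisation of a C-vinyl nitrile ylide.

Five atoms make up the reacting chain of the reactant, in the order C7, N9, C5, C2, C4. At one end stands C7, the nitrile carbon, which carries a methyl group and is triply bonded to N9. N9 has two neighbours, C7 and C5, and bears the formal positive charge. C5 bears the formal negative charge and has three neighbours: N9, C2 and a phenyl ring with a nitro group in the para position. C2 carries one hydrogen and is doubly bonded to C4. At the other end stands C4, a methylene end with two hydrogens. The methyl group and the nitrophenyl group are the only substituents on the chain, and the nitro group has no bond on the list of changes.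

Now the bonds. Four of them change, and you can read each one by comparing the two drawings. C7-C4 forms, and this new bond joins the two ends of the chain. Nothing breaks outright. C7-N9 drops from a triple to a double bond. C2-C4 drops to a single bond. C5-C2 rises to a double bond.

The product is a five-membered ring with one nitrogen atom in it. In this ring, C7 bears the methyl group and C4 is a ring methylene. C5 bears the nitrophenyl group, and N9 and C5 carry no formal charge.

Both barriers count from the reactant at its lowest located minimum, at B3LYP-D3(BJ)/def2-SVP, with geometries and harmonic frequencies of that level, as an ideal gas at 298.15 K and 1 atm; in this class one molecule passes through the saddle point. From electronic to Gibbs free energy a barrier adds three changes: zero-point energy, thermal enthalpy, and entropy times minus the temperature. A correction of +1.0 kcal/mol leads from 11.7 kcal/mol in electronic energy to 12.7 kcal/mol in free energy. One molecule keeps its translation and nearly all its rotation: the entropy term alone comes to +2.2 kcal/mol. 66 reactions of the class are counted: their median correction is +0.7 kcal/mol, and four of five run from -0.2 kcal/mol to +1.0 kcal/mol; here it lies at the upper end of that range. What to try on a further reaction of the class: add 0.7 kcal/mol, allow a margin of 0.9 kcal/mol; at least four cases in five stayed inside that. This reaction's own sum, 12.4 kcal/mol, misses the computed 12.7 kcal/mol by 0.3 kcal/mol: inside the margin.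

How often such an estimate holds was counted on some computed cases of the class; for further cases it may hold less often.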